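`N#Cc1cccc([C:1]#[N+:8][O-:2])c1.[CH:9]#[CH:3]`

C1-C9 and O2-C3 are the two bonds that have to be made in `N#Cc1cccc([C:1]#[N+:8][O-:2])c1.[CH:9]#[CH:3]>>N#Cc1cccc(-[c:1]2[n:8][o:2][cH:3][cH:9]2)c1`. In the left-hand molecule, C1 carries the benzene ring and is triply bonded to N8, which bears the formal positive charge, and N8 is singly bonded to O2, which bears the formal negative charge. C9 and C3 are the two carbons of the other molecule, triply bonded to each other, each with one hydrogen. The cyano group on the benzene ring is drawn alike on both sides. The new ring has five atoms as drawn: C1 is joined to N8, N8 to O2, O2 to C3, C3 to C9, and C9 to C1. In that ring, C1-N8 and C9-C3 are no longer drawn as triple bonds.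

As drawn, from left to right, this step is a 1,3-dipolar cycloaddition of a nitrile oxide to an alkyne.

The drawing leaves three things open: where the transition state lies on the path, how high it stands, and how far the two new bonds have come there. From here on, energies are given in electronic energy at B3LYP-D3(BJ)/def2-SVP in the gas phase and a barrier is counted from the complex of the two partners, unless something else is named. Likewise, charges are IAO charges and bond orders are Wiberg bond orders in the IAO basis.

Where on the path does the transition state lie? The transition state comes at 24% of the stretch of the path in which the bonds change.

How high is the barrier to it? The calculation gives a 15.9 kcal/mol barrier at B3LYP-D3(BJ)/def2-SVP in the gas phase, in electronic energy, above the complex of the two partners. Beside it stands an 18.5 kcal/mol barrier at ωB97M-V/def2-TZVP//B3LYP-D3(BJ)/def2-SVP in the gas phase, in electronic energy, above the complex of the two partners.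

How far have the two forming bonds come at that point? At the transition state the two forming bonds stand, on average, at 19% of their change in bond order; under 40% counts as early and over 60% as late, so it is early; the per cent of the stretch measures something else, the place on the way.

The path runs in one stage. The atoms to look at next are C1 and C9, and O2 and C3. How far apart do they stand further along the stretch? At 48% of the stretch of the path in which the bonds change, the electronic energy at B3LYP-D3(BJ)/def2-SVP in the gas phase is 4.3 kcal/mol above the complex of the two partners, with C1-C9 at 1.91 Å (bond order 0.67), O2-C3 at 2.12 Å (0.49).

The same two pairs, C1 with C9 and O2 with C3, come up once more. Where do C1-C9 and O2-C3 stand toward the close of the stretch? At 99% of that stretch the energy is -70.5 kcal/mol, with C1-C9 at 1.48 Å (bond order 1.18), O2-C3 at 1.45 Å (1.08).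

The path goes on beyond the point at 99% of that stretch: the energy there is still 7.4 kcal/mol above the minimum at the product end of the path. The step as a whole has a -77.9 kcal/mol reaction energy at B3LYP-D3(BJ)/def2-SVP in the gas phase, in electronic energy, between the minima at the two ends of the path.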